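What barrier and what reaction energy do three levels of theory give for the step `CO[c:6]1o[cH:3][cH:8][cH:7]1.C1COC(C[CH:4]=[O:2])O1>>CO[C@:6]12O[C@H:3]([CH:8]=[CH:7]1)[C@H:4](CC1OCCO1)[O:2]2`, with one set of structures used throughout?

In the furan `CO[c:6]1o[cH:3][cH:8][cH:7]1`, C6 carries the methoxy group and stands next to the ring oxygen, while C3, on the other side of that oxygen, carries a hydrogen. C7 is bonded to C6, C8 is bonded to C3, and each of these two carbons carries a hydrogen. In the aldehyde `C1COC(C[CH:4]=[O:2])O1`, C4 carries a hydrogen and is double-bonded to O2, and a methylene group links C4 to the acetal carbon of a five-membered ring with two oxygen atoms.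

Two bonds must form: C3-C4 and C6-O2. C4-O2 drops to a single bond. C3-C8 drops to a single bond, C7-C6 drops to a single bond, and C8-C7 rises to a double bond. In the drawn product C6 carries three oxygen atoms, and the ring oxygen still bridges C6 and C3. The step drawn here, read from left to right, is a hetero-Diels-Alder reaction of a diene with a heterodienophile.

At the saddle point the reacting atoms C3, C4, O2, C6, C7 and C8 form a ring of six atoms, and its shape is endo. This saddle point and the minima on both sides were optimised at B3LYP-D3(BJ)/def2-SVP, and each other level here is a single point on those structures.

How high does the saddle point stand above the separated molecules? What reaction energy comes with it? How far do these numbers differ from level to level?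

Unless the sentence names something else, read every energy as electronic energy at B3LYP-D3(BJ)/def2-SVP in the gas phase and every barrier as measured from the separated molecules. The geometry's own level yields a barrier of 12.6 kcal/mol in electronic energy above the separated molecules at B3LYP-D3(BJ)/def2-SVP in the gas phase. For the step as a whole, the calculation finds a reaction energy of -2.5 kcal/mol in electronic energy between the separate, relaxed molecules of the two sides at B3LYP-D3(BJ)/def2-SVP in the gas phase.

Now the single points. The first of them gives a barrier of 13.0 kcal/mol in electronic energy above the separated molecules at M06-2X/6-31G(d)//B3LYP-D3(BJ)/def2-SVP in the gas phase. Beside it stands a reaction energy of -9.9 kcal/mol in electronic energy between the separate, relaxed molecules of the two sides at M06-2X/6-31G(d)//B3LYP-D3(BJ)/def2-SVP in the gas phase. Going from B3LYP-D3(BJ)/def2-SVP to M06-2X/6-31G(d)//B3LYP-D3(BJ)/def2-SVP, in electronic energy in the gas phase, moves the barrier, counted from the separated molecules, by 0.4 kcal/mol: the two values count as about the same.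

The second single point comes to a barrier of 14.7 kcal/mol in electronic energy above the separated molecules at ωB97M-V/def2-TZVP//B3LYP-D3(BJ)/def2-SVP in the gas phase. With it comes a reaction energy of -7.0 kcal/mol in electronic energy between the separate, relaxed molecules of the two sides at ωB97M-V/def2-TZVP//B3LYP-D3(BJ)/def2-SVP in the gas phase. Going from B3LYP-D3(BJ)/def2-SVP to ωB97M-V/def2-TZVP//B3LYP-D3(BJ)/def2-SVP, in electronic energy in the gas phase, raises the barrier, counted from the separated molecules, by 2.1 kcal/mol.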